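`[CH3:8][OH:1].COc1ccccc1C[CH:5]=[O:3]`

The bonds to be made are H8-C5 and H1-O3, and the bonds to be broken are H8-C8 and O1-H1, in this reaction: `[CH3:8][OH:1].COc1ccccc1C[CH:5]=[O:3]>>[CH2:8]=[O:1].COc1ccccc1C[CH2:5][OH:3]`. As drawn, from left to right, this step is an uncatalysed transfer of two hydrogens from an alcohol to a carbonyl group.

The alcohol is methanol, `[CH3:8][OH:1]`. C8 is its one carbon and carries three hydrogens, of which H8 is the one that moves. O1 is its oxygen and carries H1. The two hydrogens that change places therefore start on neighbouring atoms, joined through the C8-O1 bond. The carbonyl partner is an aldehyde, `COc1ccccc1C[CH:5]=[O:3]`. C5 is its carbonyl carbon: it is double-bonded to O3 and also carries one hydrogen and a methylene group. O3 has no bond beyond the one to C5. The methylene group ties C5 to a six-membered benzene ring, and the ring carbon next to that attachment carries a methoxy group. The ring, the methoxy group and the methylene group keep all their bonds as drawn.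

H8 passes from C8 to C5, carbon to carbon, and H1 passes from O1 to O3, oxygen to oxygen. C8-O1 rises to a double bond, and C5-O3 drops to a single bond. The products are formaldehyde, `[CH2:8]=[O:1]`, in which C8 now bears two hydrogens and a double bond to O1, and a primary alcohol, `COc1ccccc1C[CH2:5][OH:3]`, in which C5 now bears two hydrogens and O3 bears the former H1.

Gas phase, electronic energies, barriers from the separated molecules; the geometries come from B3LYP-D3(BJ)/def2-SVP. From B3LYP/def2-SVP to B3LYP-D3(BJ)/def2-SVP this step's barrier goes from 25.3 kcal/mol to 20.8 kcal/mol: by -4.5 kcal/mol. That move has a median of -5.1 kcal/mol in its class (92 steps computed alike) and runs from -6.5 kcal/mol to -4.1 kcal/mol in eight of ten: this step lies inside that span. A next step of this class computed alike: its barrier at B3LYP/def2-SVP plus the class's median, give or take 1.4 kcal/mol, is what to expect at B3LYP-D3(BJ)/def2-SVP: it held in eight of ten or more of these steps. This step's own sum, 20.2 kcal/mol, misses its barrier at B3LYP-D3(BJ)/def2-SVP by 0.6 kcal/mol: within the allowance; taken as it is, the barrier at B3LYP/def2-SVP misses that at B3LYP-D3(BJ)/def2-SVP by 4.5 kcal/mol; this step is one of the 92 steps counted. On the same geometries the more reliable ωB97M-V/def2-TZVP gives this step a barrier of 30.0 kcal/mol.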